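`C/[CH:5]=[CH:7]\OC(F)(F)F.Clc1ccc([C:2](=[O:1])[O:4][OH:8])cc1>>C[C@H:5]1[C@@H:7](OC(F)(F)F)[O:8]1.Clc1ccc([C:2]([OH:1])=[O:4])cc1`

`C/[CH:5]=[CH:7]\OC(F)(F)F.CC(C)[C:2](=[O:1])[O:4][OH:8]>>C[C@@H:5]1[C@H:7](OC(F)(F)F)[O:8]1.CC(C)[C:2]([OH:1])=[O:4]`

One class holds both reactions shown: taken from left to right as drawn, either one is an epoxidation of an alkene by a peracid (the Prilezhaev reaction).

Same in both the 4-chlorophenyl member and the isopropyl member: on the left-hand side, the alkene carries a methyl group on C5 and a trifluoromethoxy group on C7, and its partner is a peracid with the chain C2, O4, O8, H8 and with O1 double-bonded to C2. The right-hand side of each holds an epoxide and a carboxylic acid. Bond changes, told once for both: C5-O8 and C7-O8 form, closing the epoxide ring, and H8-O1 forms, giving the acid its hydroxyl group. O8-H8 and O8-O4 break. C5-C7 is drawn double on the left and single on the right. C2-O1 is also drawn double on the left and single on the right, while O4-C2 is drawn single on the left and double on the right; O4 is then the carbonyl oxygen of the acid. The one group that changes is the group on C2: a 4-chlorophenyl group, attached through a ring carbon, in the 4-chlorophenyl member, and an isopropyl group, attached through its central carbon, in the isopropyl member. On the left-hand side it sits directly on C2, an atom whose bonds to O1 and O4 change, with O4 between C2 and O8. On the right-hand side it sits on C2 of the acid, and the epoxide, made up of C5, C7 and O8, carries no part of it.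

Both reaction energies are defined alike: the difference between the separate, relaxed molecules of the two sides, with the left-hand side subtracted; the level B3LYP-D3(BJ)/def2-SVP and the gas phase are common to the four reaction energies; a difference of 1.0 kcal/mol or less is too close to call; above that, the lower reaction energy is the more negative or less positive one; reactants and products keep the structures optimised at B3LYP-D3(BJ)/def2-SVP, where their harmonic frequencies are computed as well; the zero-point-corrected energy of a molecule is its electronic energy together with what its harmonic vibrations hold at absolute zero. Taken in electronic energy, the reaction energy is -51.9 kcal/mol in the 4-chlorophenyl member's case and -50.8 kcal/mol in the isopropyl member's; the difference comes to 1.1 kcal/mol, and the lower value belongs to the 4-chlorophenyl member. The reaction energies in the zero-point-corrected energy are -50.4 kcal/mol (the 4-chlorophenyl member) and -49.5 kcal/mol (the isopropyl member); with a difference of 0.9 kcal/mol no lower member is named. On paper, the isopropyl member's reaction forwards and the 4-chlorophenyl member's backwards add up to an exchange, whose energy is the isopropyl member's reaction energy less the 4-chlorophenyl member's. The step from electronic energy to the zero-point-corrected energy changes the reaction energy of the 4-chlorophenyl member by +1.5 kcal/mol and that of the isopropyl member by +1.3 kcal/mol; with its sign, the difference is +1.1 kcal/mol before and +0.9 kcal/mol after the change, 0.2 kcal/mol apart. For 756 counted pairs from 492 reactions of the class, signs aside, the median is 1.5 kcal/mol for a reaction energy's shift and 0.1 kcal/mol for a difference's change, and 0.2 kcal/mol bounds the change in eight pairs out of ten; ranking is possible in electronic energy for 418 pairs: in the zero-point-corrected energy the ranking comes out the same in 384, opposite in none, too close to call in 34; this pair is one of the pairs counted for the class. If a further pair from the class is to be judged, take the difference in the zero-point-corrected energy to be its value in electronic energy: within 0.2 kcal/mol of that value eight times out of ten; the lower member stays the lower in 384 of 418 pairs that can be ranked; single reaction energies are shifted at least twice as much, 1.5 kcal/mol against 0.1 kcal/mol in the median; the accuracy of the harmonic treatment is not what these counts test. This pair's own difference changes by 0.2 kcal/mol between the two settings, within the rule's 0.2 kcal/mol; in electronic energy the lower reaction energy belongs to the 4-chlorophenyl member; in the zero-point-corrected energy the call is too close.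

How often such an estimate holds was counted on some computed cases of the class; for further cases it may hold less often.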